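`[CH2:8]=[N+:6]=[N-:2].COC(=O)[C:5](OC(C)=O)=[CH2:9]>>COC(=O)[C@:5]1(OC(C)=O)[N:2]=[N:6][CH2:8][CH2:9]1`

`[CH2:8]=[N+:6]=[N-:2].CC[C:5](C(=O)OC)=[CH2:9]>>CC[C@:5]1(C(=O)OC)[N:2]=[N:6][CH2:8][CH2:9]1`

Each of the two reactions drawn here, read from left to right, is a 1,3-dipolar cycloaddition of a diazo compound to an alkene.

In both the acetoxy member and the ethyl member the diazo compound is the same molecule, diazomethane, a chain of three atoms: C8 is a methylene carbon, N6 the central nitrogen with a formal positive charge, and N2 the terminal nitrogen with a formal negative charge. The two alkenes share a common frame as well: C9 is a methylene end, double-bonded to C5, and C5 carries a methyl ester group. Two new bonds form in each reaction: C8-C9 joins the carbon of the diazo compound to the methylene end of the alkene, and N2-C5 joins the terminal nitrogen to the substituted alkene carbon. C8-N6 drops to a single bond, and C9-C5 drops to a single bond. No pair of atoms drawn as bonded in the reactants comes apart. The one group that differs stands on C5, an atom that gains a bond: the acetoxy member has an acetoxy group there, attached through its oxygen, and the ethyl member has an ethyl group, attached through its methylene carbon. Each product is a five-membered ring of C5, N2, N6, C8 and C9, with a double bond between the two nitrogens and methylene groups at C8 and C9. C5 bears no hydrogen: its four bonds go to N2, C9, the ester carbonyl carbon and the changed group.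

The energies in both media rest on the geometries optimised in the gas phase; for either member a barrier is the height above the separated molecules; every barrier below is an electronic energy at B3LYP-D3(BJ)/def2-SVP; a gap is called only where it is larger than 1.0 kcal/mol. The acetoxy member comes to a barrier of 5.0 kcal/mol in the gas phase, the ethyl member to one of 6.7 kcal/mol; between the two lies a gap of 1.7 kcal/mol, the acetoxy member being the lower. The barriers in a conductor-like polarizable continuum model of toluene are 5.3 kcal/mol for the acetoxy member and 6.4 kcal/mol for the ethyl member; the acetoxy member's is the lower by 1.1 kcal/mol. Going from the gas phase to the conductor-like model of toluene, the barrier of the acetoxy member moves by +0.3 kcal/mol, that of the ethyl member by -0.3 kcal/mol; with its sign, as the ethyl member's barrier less the acetoxy member's, the gap reads +1.7 kcal/mol and then +1.1 kcal/mol: a move of 0.6 kcal/mol. For the 121 pairs counted in this class, which 138 reactions make up, the same change of medium moves a barrier by 0.5 kcal/mol in the median and a pair's gap by 0.3 kcal/mol, sizes without sign; eight of ten gaps move by 0.6 kcal/mol or less; of the 101 pairs whose gap is called in the gas phase, the order is kept in the conductor-like model of toluene by 100, turned round by none and too close to call for 1; this pair is one of those counted. When a further pair of the class is taken up, carry the gap over from the gas phase to the conductor-like model of toluene unchanged and allow 0.6 kcal/mol, which covers eight cases of ten; a barrier by itself moves by 0.5 kcal/mol in the median, more than a gap (0.3 kcal/mol) but less than twice as far; none of these numbers says how accurate the continuum model is. Here the gap moves by 0.6 kcal/mol and so lies within the 0.6 kcal/mol that eight of ten keep; and the order stands: the lower barrier is the acetoxy member's in the gas phase and in the conductor-like model of toluene.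

How often such an estimate holds was counted on some computed cases of the class; for further cases it may hold less often.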